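The one bond that has to be made in `CC(=O)OC[C:4](=[O:3])[N-:5][N+:2]#[C:1]c1ccccc1>>CC(=O)OC[c:4]1[o:3][c:1](-c2ccccc2)[n:2][n:5]1` is C1-O3. The step drawn here, read from left to right, is a ring closure of an N-acyl nitrile imine to a 1,3,4-oxadiazole. No bond has to be broken as drawn. The reactant is an open chain with formal charges on two adjacent nitrogens: N2 bears the positive charge and N5 the negative one. C1 is joined to N2 by a triple bond and carries a phenyl group. N5 is joined to N2 on one side and to the carbonyl carbon C4 on the other. C4 holds the carbonyl oxygen O3 by a double bond, and its third partner is a methylene carbon, which carries the oxygen of an acetate ester. The product is a neutral molecule with no formal charges, built on a five-membered ring of two carbons, two nitrogens and one oxygen. The ring runs O3, C1, N2, N5, C4 and closes back on O3, and its new bond C1-O3 joins the carbon bearing the phenyl group to the oxygen of the carbonyl group. Written with alternating bonds, the ring gives the following changes of bond type. C1-N2, a triple bond in the reactant, is a double bond in the product. N5-C4, a single bond in the reactant, gains double-bond character. C4-O3, the carbonyl double bond of the reactant, is a single bond in the product. O3 has two carbon partners in the product, C1 and C4. The geometries come from B3LYP-D3(BJ)/def2-SVP and stay the same at both levels; a reaction energy is the difference between the reactant and the product, each at its lowest located minimum; electronic energies in the gas phase are used throughout. At B3LYP-D3(BJ)/def2-SVP this step's reaction energy is -29.9 kcal/mol; at B3LYP-D3(BJ)/def2-TZVP it is -28.9 kcal/mol; the shift is +1.0 kcal/mol. In this class, with 134 steps counted, the median shift is +0.9 kcal/mol, with eight of ten between +0.1 kcal/mol and +1.4 kcal/mol; among those counted, this step lies inside that span. On a further step of the class, the reaction energy at B3LYP-D3(BJ)/def2-TZVP is estimated as the one at B3LYP-D3(BJ)/def2-SVP plus 0.9 kcal/mol, allowing 0.8 kcal/mol, that span's farthest reach from its median; it is the shift's spread that the margin measures: how near either level comes to the true value is another matter. For this step the rule yields -29.9 kcal/mol plus 0.9 kcal/mol, that is -29.0 kcal/mol, where B3LYP-D3(BJ)/def2-TZVP gives -28.9 kcal/mol, a gap of 0.1 kcal/mol, inside the margin. For steps of this kind the more reliable ωB97M-V/def2-TZVP puts the reaction energy about 10 kcal/mol lower than B3LYP-D3(BJ)/def2-TZVP does, which would make it about -39 kcal/mol for this step.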